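`Cl[C:8]1=[CH:3]CC[CH:7]=[CH:4]1.N#C[C:9]#[C:1]C#N`

I start with the ring of six reacting atoms at the saddle point: C3, C8, C4, C7, C1 and C9. I trace it through the reaction `Cl[C:8]1=[CH:3]CC[CH:7]=[CH:4]1.N#C[C:9]#[C:1]C#N>>N#C[C:9]1=[C:1](C#N)[C@@H:7]2CC[C@H:3]1[C:8](Cl)=[CH:4]2`.

The chlorinated diene is `Cl[C:8]1=[CH:3]CC[CH:7]=[CH:4]1`. Its chlorine stands on C8. The alkyne is `N#C[C:9]#[C:1]C#N`, with a cyano group on each of C9 and C1.

Now the bonds. C3-C9 forms. C7-C1 forms. Those are the two new bonds. C3-C8 drops to a single bond. C4-C7 drops to a single bond. C8-C4 rises to a double bond. The triple bond C9-C1 is a double bond in the product. I write the product down as `N#CC1=C(C#N)[C@H]2C=C(Cl)[C@@H]1CC2` and move on.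

Now I need an energy, and I fix the convention: what follows is electronic energy at B3LYP-D3(BJ)/def2-SVP in the gas phase wherever nothing else is named, with each barrier counted from the separated molecules. The saddle point and the minima on both sides were optimised at that level. Every other level is a single point on those structures.

How high is the climb at the geometry's own level? The calculation finds a barrier of 9.5 kcal/mol in electronic energy above the separated molecules at B3LYP-D3(BJ)/def2-SVP in the gas phase. And what comes back on the product side? I get a -55.2 kcal/mol reaction energy in electronic energy between the separate, relaxed molecules of the two sides at B3LYP-D3(BJ)/def2-SVP in the gas phase.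

How far does the number differ at another level? I keep the basis set and change the rest. That single point yields a barrier of 14.4 kcal/mol in electronic energy above the separated molecules at ωB97X-D/def2-SVP//B3LYP-D3(BJ)/def2-SVP in the gas phase. As for the shift, set against B3LYP-D3(BJ)/def2-SVP, ωB97X-D/def2-SVP//B3LYP-D3(BJ)/def2-SVP raises the barrier, counted from the separated molecules, by 4.8 kcal/mol, both in electronic energy in the gas phase. The reaction side comes out as a -62.8 kcal/mol reaction energy in electronic energy between the separate, relaxed molecules of the two sides at ωB97X-D/def2-SVP//B3LYP-D3(BJ)/def2-SVP in the gas phase.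

Next, the other basis set under the same name. Here I read a barrier of 16.5 kcal/mol in electronic energy above the separated molecules at ωB97X-D/def2-TZVP//B3LYP-D3(BJ)/def2-SVP in the gas phase. Set against B3LYP-D3(BJ)/def2-SVP, ωB97X-D/def2-TZVP//B3LYP-D3(BJ)/def2-SVP raises the barrier, counted from the separated molecules, by 6.9 kcal/mol, both in electronic energy in the gas phase. Beside it stands a -57.3 kcal/mol reaction energy in electronic energy between the separate, relaxed molecules of the two sides at ωB97X-D/def2-TZVP//B3LYP-D3(BJ)/def2-SVP in the gas phase.

One level is left. Computed there is a barrier of 14.8 kcal/mol in electronic energy above the separated molecules at ωB97M-V/def2-TZVP//B3LYP-D3(BJ)/def2-SVP in the gas phase. With it goes a -59.6 kcal/mol reaction energy in electronic energy between the separate, relaxed molecules of the two sides at ωB97M-V/def2-TZVP//B3LYP-D3(BJ)/def2-SVP in the gas phase. For the shift, set against B3LYP-D3(BJ)/def2-SVP, ωB97M-V/def2-TZVP//B3LYP-D3(BJ)/def2-SVP raises the barrier, counted from the separated molecules, by 5.3 kcal/mol, both in electronic energy in the gas phase.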